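`CCC[C:7]([CH:8]=[CH2:3])=[N+:2]=[N-:4]`

On the diazo carbon C7 of `CCC[C:7]([CH:8]=[CH2:3])=[N+:2]=[N-:4]` sit a propyl chain and a vinyl group, whose C8 carries one hydrogen and whose terminal carbon C3 is a methylene end. Attached to C7 is the diazo unit: N2 in the middle with a formal positive charge, N4 at the terminus with a formal negative charge. The product is drawn as `CCC[C:7]1=[CH:8][CH2:3][N:4]=[N:2]1`. The step drawn here, read from left to right, is a 1,5-electrocyclisation of a vinyldiazo compound to a 3H-pyrazole. One bond forms as drawn: C3-N4 joins the methylene end to the terminal nitrogen. C3-C8 and C7-N2 each drop to a single bond, and C8-C7 rises to a double bond. New in the product is a five-membered ring of C7, C8, C3, N4 and N2, with no formal charges; C3 now bears N4 beside its two hydrogens. Counted from the reactant at its lowest located minimum: electronic energies, gas phase, geometries from B3LYP-D3(BJ)/def2-SVP throughout. From B3LYP/def2-SVP to B3LYP-D3(BJ)/def2-SVP this step's barrier goes from 25.9 kcal/mol to 25.2 kcal/mol: by -0.7 kcal/mol. Among the 65 steps of its class computed alike the median move is -0.3 kcal/mol; between -0.7 kcal/mol and -0.1 kcal/mol lie eight of ten: this step lies at the lower edge of that span. In the median the class hardly moves, by -0.3 kcal/mol: what matters is the allowance; the barrier at B3LYP-D3(BJ)/def2-SVP of a next step computed alike is estimated by its barrier at B3LYP/def2-SVP with the class's median added, give or take 0.4 kcal/mol: it held in eight of ten or more of these steps. With nothing added this step's barriers at B3LYP/def2-SVP and at B3LYP-D3(BJ)/def2-SVP lie 0.7 kcal/mol apart; once the median is added the distance is 0.4 kcal/mol (the sum: 25.6 kcal/mol): within the allowance. This step belongs to the 65 steps counted.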